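One reactant, `[CH2:5]=[C:6]([NH2:9])O`, carries two heteroatom groups on a single carbon: C6 bears a hydroxyl group and the amino nitrogen N9, and a double bond joins C6 to the methylene end C5. H9 is one of the two hydrogens on N9. The other reactant, `C[C:4]#[N:8]`, is a cyano group on a methyl group: C4 holds the methyl group and a triple bond to N8.

Setting these beside the product, `[H]/[N:8]=[C:4](/C)[CH2:5]/[C:6](O)=[N:9]\[H]`, tells what must change. C5-C4 forms, so a carbon chain runs from C6 through C5 to C4. N9-H9 breaks and N8-H9 forms, which carries H9 from one nitrogen to the other. C5-C6 drops to a single bond and C6-N9 rises to a double bond, while C4-N8 is drawn triple in the reactant and double in the product. The hydroxyl group stays on C6 and the methyl group stays on C4. The calculation treats all of this as one step, and at its saddle point the reacting atoms C5, C4, N8, H9, N9 and C6 form a ring of six atoms.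

The saddle point and the minima on both sides were optimised at B3LYP-D3(BJ)/def2-SVP, the geometry's own level. Three further levels, B3LYP/def2-SVP, M06-2X/def2-TZVP and ωB97M-V/def2-TZVP, enter as single points on those geometries. How high does this saddle point stand above the separated molecules? By how much does that figure differ from level to level? What does the dispersion term contribute to it?

As a convention, unless something else is named, an energy here is an electronic energy at B3LYP-D3(BJ)/def2-SVP in the gas phase, and a barrier is counted from the separated molecules. The shifts come next, each taken against the geometry's own level, and they concern this saddle point alone. One shift lies inside the geometry's own level, where at B3LYP-D3(BJ)/def2-SVP, in electronic energy, the D3(BJ) dispersion term lowers the barrier, counted from the separated molecules, by 5.4 kcal/mol. For the next level in the series, going from B3LYP-D3(BJ)/def2-SVP to M06-2X/def2-TZVP//B3LYP-D3(BJ)/def2-SVP, in electronic energy in the gas phase, raises the barrier, counted from the separated molecules, by 7.9 kcal/mol. For the remaining level, going from B3LYP-D3(BJ)/def2-SVP to ωB97M-V/def2-TZVP//B3LYP-D3(BJ)/def2-SVP, in electronic energy in the gas phase, raises the barrier, counted from the separated molecules, by 8.2 kcal/mol.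

Now the barriers themselves, in the same order of levels. The starting figure is a 19.1 kcal/mol barrier in electronic energy above the separated molecules at B3LYP-D3(BJ)/def2-SVP in the gas phase. The single point with the dispersion term left out gives a 24.5 kcal/mol barrier in electronic energy above the separated molecules at B3LYP/def2-SVP//B3LYP-D3(BJ)/def2-SVP in the gas phase. The next single point yields a 27.0 kcal/mol barrier in electronic energy above the separated molecules at M06-2X/def2-TZVP//B3LYP-D3(BJ)/def2-SVP in the gas phase. The series closes with a 27.3 kcal/mol barrier in electronic energy above the separated molecules at ωB97M-V/def2-TZVP//B3LYP-D3(BJ)/def2-SVP in the gas phase.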